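`O=c1o[cH:4][c:1](-c2ccccc2)[cH:6][cH:9]1.Br[C:3]#[CH:8]>>O=C1O[C@H:4]2[C:1](c3ccccc3)=[CH:6][C@@H:9]1[CH:8]=[C:3]2Br`

`O=c1o[cH:4][c:1](C(F)(F)F)[cH:6][cH:9]1.Br[C:3]#[CH:8]>>O=C1O[C@@H:4]2[C:1](C(F)(F)F)=[CH:6][C@H:9]1[CH:8]=[C:3]2Br`

Each of the two reactions drawn here, read from left to right, is a Diels-Alder reaction of a 2-pyrone with an alkyne.

A single group separates the two structures: the phenyl member carries a phenyl ring on C1 of the pyrone, and the trifluoromethyl member carries a trifluoromethyl group at that position. The rest of the two drawings is the same, except that the products are drawn with opposite handedness; the hand is arbitrary, as each reaction gives both mirror images of its product. The pyrone is a six-membered unsaturated lactone, and its ring holds one oxygen with a carbonyl carbon beside it. From that oxygen the ring runs through C4, C1, C6 and C9, and C9 closes back onto the carbonyl carbon. The partner in both reactions is bromoethyne, with the bromine on C3 and a hydrogen on C8. Two bonds form, C9-C8 and C4-C3, and no bond breaks as drawn. Within the pyrone ring, C1-C6 rises to a double bond, while C1-C4 and C9-C6 each drop to a single bond. C8-C3 drops from a triple to a double bond. The varied group stands on C1, an atom that gains no new bond, directly next to C4, which gains one. Each product is a bridged bicyclic lactone with C4 and C9 as bridgeheads. Three bridges join them: the ring oxygen with the carbonyl carbon, C1 with C6, and C3 with C8. In each product C4 is flanked by C1, bearing the varied group, and C3, bearing the bromine.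

One set of geometries, from B3LYP-D3(BJ)/def2-SVP, serves both levels; the kind of energy and the medium stay the same throughout: electronic energy, in the gas phase; the zero of both barriers is the separated molecules; at 1.0 kcal/mol or less a gap counts as too close to call.

For the phenyl member the barrier at M06-2X/def2-TZVP is 22.1 kcal/mol, for the trifluoromethyl member it is 23.8 kcal/mol; the phenyl member's is the lower by 1.7 kcal/mol.

The barriers at ωB97M-V/def2-TZVP are 21.0 kcal/mol for the phenyl member and 23.0 kcal/mol for the trifluoromethyl member: the two lie 2.0 kcal/mol apart, and the phenyl member has the lower barrier.

The phenyl member's barrier moves by -1.1 kcal/mol from M06-2X/def2-TZVP to ωB97M-V/def2-TZVP, the trifluoromethyl member's by -0.8 kcal/mol; the gap between the two, counted as the trifluoromethyl member's barrier less the phenyl member's, changes from +1.7 kcal/mol to +2.0 kcal/mol, by 0.3 kcal/mol.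

Among 533 counted pairs that 315 reactions of the class form, the sizes of the moves have these medians: 0.5 kcal/mol for a barrier, 0.3 kcal/mol for a gap; for eight of ten gaps the move is 0.6 kcal/mol or less; 319 of the pairs have a gap that is called at M06-2X/def2-TZVP: at ωB97M-V/def2-TZVP the order is kept in 273 of these, turned round in none and too close to call in 46; this pair is one of those counted.

If a further pair of this class is in question, what the gap is at M06-2X/def2-TZVP serves as the estimate at ωB97M-V/def2-TZVP, and eight of ten stay within 0.6 kcal/mol of that; a barrier by itself moves by 0.5 kcal/mol in the median, more than a gap (0.3 kcal/mol) but less than twice as far; these numbers are on the change of level alone, not on how true either level is.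

This pair's gap moves by 0.3 kcal/mol, within the allowance of 0.6 kcal/mol; the phenyl member has the lower barrier at M06-2X/def2-TZVP and at ωB97M-V/def2-TZVP alike: the order holds.

How often such an estimate holds was counted on some computed cases of the class; for further cases it may hold less often.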